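Two bonds have to be made in `FC(F)(F)[C:3]([CH:8]=[CH2:1])=[CH2:4].C/[N:5]=[CH:7]/C1CC1>>C[N:5]1[CH2:4][C:3](C(F)(F)F)=[CH:8][CH2:1][C@@H:7]1C1CC1`: C1-C7 forms and C4-N5 forms. No bond of the two reactants breaks outright. Around the new bonds the drawn structures change as well: C7-N5 drops to a single bond, C1-C8 drops to a single bond, C3-C4 drops to a single bond, and C8-C3 rises to a double bond. The reacting atoms C1, C8, C3, C4, N5 and C7 form a ring of six atoms at the transition state. Each member of the series goes through these same drawn changes.

What differs from member to member? The second reactant stays `C/[N:5]=[CH:7]/C1CC1` throughout, with a methyl group on N5 and a cyclopropyl ring on C7. The variation sits on C3 of the diene, and the dienes are `[CH2:1]=[CH:8][C:3](=[CH2:4])C(F)(F)F` for the trifluoromethyl member, `[CH2:1]=[CH:8][C:3](=[CH2:4])F` for the fluoro member, `[CH2:1]=[CH:8][C:3](=[CH2:4])C` for the methyl member and `[CH2:1]=[CH:8][C:3](=[CH2:4])OC` for the methoxy member. C3 is bonded directly to C4, the atom that takes up N5, and it reaches C1, the atom that takes up C7, through C8. The four groups can be sorted by the atom that stands on C3. In the trifluoromethyl and methyl members that atom is a carbon; in the fluoro member it is a fluorine, and in the methoxy member an oxygen. In every product the group stays on C3, in a ring of six atoms with its double bond between C3 and C8, as `CN1CC(F)=CC[C@H]1C1CC1` shows for the fluoro member.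

How high is the climb to the transition state for each diene? For all that follows, the level is ωB97M-V/def2-TZVP//B3LYP-D3(BJ)/def2-SVP in the gas phase, the energies are given in electronic energy and a barrier is counted from the separated molecules, unless something else is named. The members are compared by their endo transition states, and the exo ones are left out. The calculation lines the four members up, in rising order of the barrier in electronic energy above the separated molecules at ωB97M-V/def2-TZVP//B3LYP-D3(BJ)/def2-SVP in the gas phase: the trifluoromethyl member, 21.1 kcal/mol; the methyl member, 30.0 kcal/mol; the fluoro member, 31.2 kcal/mol; the methoxy member, 33.6 kcal/mol. Between them lies a range of 12.5 kcal/mol between the lowest and the highest value of the barrier in electronic energy above the separated molecules at ωB97M-V/def2-TZVP//B3LYP-D3(BJ)/def2-SVP in the gas phase in the series.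

How much of the bond making has happened when each member reaches its saddle point? For this and the questions behind it, by bond order is meant the Wiberg bond order in the IAO basis, by charge the IAO charge, at B3LYP-D3(BJ)/def2-SVP. The two forming bonds have made 38% of their change in bond order on average at the transition state of the trifluoromethyl member, and the transition state of the trifluoromethyl member is early. For the other three, the two forming bonds have made 42% of their change in bond order on average at the transition state of the fluoro member, the two forming bonds have made 41% of their change in bond order on average at the transition state of the methyl member, and the two forming bonds have made 43% of their change in bond order on average at the transition state of the methoxy member. In the calculation, the transition state of the fluoro member is central, the transition state of the methyl member is central, and the transition state of the methoxy member is central.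

How evenly do the two new bonds share that change? For the pair C1-C7 and C4-N5, in rising order of the synchronicity at the transition state: the trifluoromethyl member, 0.32; the methyl member, 0.92, and the fluoro member, 0.93, about the same; the methoxy member, 1.00. Two members can be stated bond by bond: at the transition state of the trifluoromethyl member, C1-C7 is less advanced than C4-N5, and C4-N5 and C1-C7 are about equally far along at the transition state of the methoxy member.

How long is each new bond at the saddle point? C1-C7 comes up for inspection now, and the optimised structures place the members in rising order of the length of C1-C7 at the transition state: the methoxy member, 2.13 Å; the fluoro member, 2.20 Å, and the methyl member, 2.22 Å, about the same; the trifluoromethyl member, 2.90 Å.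

Does the C1-C7 distance go along with the barrier?

Among the four members, in every pair that differs in both, the lower barrier in electronic energy above the separated molecules at ωB97M-V/def2-TZVP//B3LYP-D3(BJ)/def2-SVP in the gas phase goes with the longer C1-C7 distance at the transition state; in one further pair the barrier differs though that distance does not.

Now the other new bond. The optimised structures have C4-N5 measuring 1.73 Å at the transition state of the trifluoromethyl member and C4-N5 measuring 2.02 Å at the transition state of the fluoro member. Beside them stand C4-N5 measuring 2.04 Å at the transition state of the methyl member and C4-N5 measuring 2.06 Å at the transition state of the methoxy member.

Does the C4-N5 distance go along with the barrier?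

Among the four members, in every pair that differs in both, the lower barrier in electronic energy above the separated molecules at ωB97M-V/def2-TZVP//B3LYP-D3(BJ)/def2-SVP in the gas phase goes with the shorter C4-N5 distance at the transition state; in two further pairs the barrier differs though that distance does not.

Now the reaction energies. The trifluoromethyl diene and its partner end at a reaction energy of -36.1 kcal/mol in electronic energy between the separate, relaxed molecules of the two sides at ωB97M-V/def2-TZVP//B3LYP-D3(BJ)/def2-SVP in the gas phase for the trifluoromethyl member. The fluoro diene comes to a reaction energy of -32.1 kcal/mol in electronic energy between the separate, relaxed molecules of the two sides at ωB97M-V/def2-TZVP//B3LYP-D3(BJ)/def2-SVP in the gas phase for the fluoro member. The methyl diene comes to a reaction energy of -33.0 kcal/mol in electronic energy between the separate, relaxed molecules of the two sides at ωB97M-V/def2-TZVP//B3LYP-D3(BJ)/def2-SVP in the gas phase for the methyl member. The methoxy diene comes to a reaction energy of -31.7 kcal/mol in electronic energy between the separate, relaxed molecules of the two sides at ωB97M-V/def2-TZVP//B3LYP-D3(BJ)/def2-SVP in the gas phase for the methoxy member.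

Does the reaction energy go along with the barrier?

Among the four members, in every pair that differs in both, the lower barrier in electronic energy above the separated molecules at ωB97M-V/def2-TZVP//B3LYP-D3(BJ)/def2-SVP in the gas phase goes with the lower reaction energy between the separate, relaxed molecules of the two sides; in two further pairs the barrier differs though the reaction energy does not.

What remains are the atoms that meet at the saddle point, each read through its charge. At one end of the new carbon-carbon bond the members stand in rising order of the charge on C1 at the transition state: the trifluoromethyl member, -0.40 e; the methyl member, -0.31 e, and the fluoro member, -0.30 e, and the methoxy member, -0.29 e, about the same. At the other end of that bond they stand in rising order of the charge on C7 at the transition state: the methoxy member, 0.01 e, and the fluoro member, 0.02 e, and the methyl member, 0.02 e, about the same; the trifluoromethyl member, 0.06 e. The nitrogen of the second reactant comes next, in rising order of the charge on N5 at the transition state: the methoxy member, -0.27 e, and the methyl member, -0.26 e, and the fluoro member, -0.25 e, about the same; the trifluoromethyl member, -0.13 e. Its partner in the new carbon-nitrogen bond is C4, and the calculation places -0.15 e on C4 at the transition state of the trifluoromethyl member and -0.23 e on C4 at the transition state of the fluoro member. Beside these stand -0.19 e on C4 at the transition state of the methyl member and -0.25 e on C4 at the transition state of the methoxy member.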